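What has to be made and what broken in `C[C:3](=[CH2:6])[CH2:8][O:1][S@@:9](=O)c1cccc(F)c1>>C[C:3]([CH2:6][S:9](=O)(c1cccc(F)c1)=[O:1])=[CH2:8]`? C6-S9 has to form and C8-O1 has to break. The step drawn here, read from left to right, is a [2,3] rearrangement of an allyl sulfinate to an allyl sulfone.

What sits at the reacting atoms of `[CH2:6]=[C:3](C)[CH2:8][O:1][S@@:9](=O)c1cccc(F)c1`? C8 is a methylene carbon joined to O1 and to C3. C3 bears a methyl group and is double-bonded to the terminal methylene carbon C6. O1 links C8 to S9. S9 is drawn as a stereocentre and carries a second oxygen, doubly bonded, and a phenyl ring with fluorine meta to S9.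

Which other bonds change in the drawing? C6-C3 drops to a single bond, C3-C8 rises to a double bond, and O1-S9 rises to a double bond. At the saddle point C6, C3, C8, O1 and S9 form a ring of five atoms.

What is new in `[CH2:8]=[C:3](C)[CH2:6][S:9](=O)(=[O:1])c1cccc(F)c1`? C6 is a methylene carbon between C3 and S9. S9 bears two doubly bonded oxygens beside the aryl ring, and C8 is the terminal methylene carbon of the double bond.

Electronic energies in the gas phase, barriers from the reactant at its lowest located minimum; both levels on geometries from B3LYP-D3(BJ)/def2-SVP. Between B3LYP-D3(BJ)/def2-SVP and ωB97M-V/def2-TZVP this step's barrier moves by +1.5 kcal/mol: from 36.6 kcal/mol to 38.1 kcal/mol. The median move among 98 steps of its class computed alike is +0.7 kcal/mol; eight of ten moves range from -0.7 kcal/mol to +1.6 kcal/mol: this step lies inside that span. The steps scatter around the class's median move, +0.7 kcal/mol, by more than its size, so mind the allowance first; take the barrier at B3LYP-D3(BJ)/def2-SVP of a next step computed alike and add the median of its class; the barrier at ωB97M-V/def2-TZVP should lie within 1.4 kcal/mol of that: the sum lay that near in eight of ten or more of the steps counted. The bare distance between this step's two barriers is 1.5 kcal/mol; the sum with the median is 37.3 kcal/mol, 0.8 kcal/mol the distance left: within the allowance. The 98 steps counted do not include this step.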